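`CS[C@@H]1[C@@H](C)[C@@H:8]2[CH:6]=[N:3][C@H:1]1[N:7]=[N:9]2>>CS[C@@H]1[C@@H](C)[CH:8]=[CH:6][N:3]=[CH:1]1.[N:9]#[N:7]`

`C[C@@H]1[C@@H](C=O)[C@@H:1]2[N:7]=[N:9][C@H:8]1[CH:6]=[N:3]2>>C[C@@H]1[C@@H](C=O)[CH:1]=[N:3][CH:6]=[CH:8]1.[N:9]#[N:7]`

Read from left to right, both reactions drawn here are of one class: each is a retro-Diels-Alder loss of dinitrogen from the bridged adduct of an azine and an alkene or allene.

The methylthio member and the formyl member start from one bicyclic skeleton, in which two bridgehead carbons are joined by three bridges of two atoms each. The bridgeheads are C1 and C8. One bridge is the azo unit of N7 and N9, with N7 on C1 and N9 on C8. The second is the imine unit of N3 and C6, with N3 on C1 and C6 on C8. The third consists of two saturated ring carbons, one bonded to C1 and the other to C8. In both reactions C8-N9 and N7-C1 break. N9-N7 becomes the triple bond of dinitrogen, C8-C6 rises to a double bond, C1-N3 rises to a double bond, and N3-C6 drops to a single bond. The saturated carbon bonded to C8 carries a methyl group in both members. The one group that is changed stands on the saturated carbon bonded to C1: a methylthio group, attached through sulfur, in the methylthio member, and a formyl group, attached through its carbon, in the formyl member. It therefore sits next to a reacting atom, on a ring carbon that keeps all its bonds. The products are dinitrogen and a six-membered ring containing one nitrogen atom, with the methyl group and the changed group on its two saturated carbons.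

The barriers are given in electronic energy, all of them at B3LYP-D3(BJ)/def2-SVP; both members' barriers are counted from the reactant at its lowest located minimum; two barriers that lie 1.0 kcal/mol or less apart count as too close to call; each structure is the one optimised in the gas phase, with the solvent model added by a single-point calculation. The methylthio member's barrier stands at 7.0 kcal/mol and the formyl member's at 8.0 kcal/mol in the gas phase: 1.0 kcal/mol apart, and so too close to call. In a conductor-like polarizable continuum model of acetonitrile, the methylthio member has a barrier of 8.7 kcal/mol and the formyl member one of 9.8 kcal/mol; between the two lies a gap of 1.1 kcal/mol, the methylthio member being the lower. Between the gas phase and the conductor-like model of acetonitrile the two barriers move by +1.7 kcal/mol (the methylthio member) and +1.8 kcal/mol (the formyl member); the gap, the formyl member's barrier less the methylthio member's, goes from +1.0 kcal/mol to +1.1 kcal/mol: a move of 0.1 kcal/mol. Among 416 counted pairs that 385 reactions of the class form, a single barrier moves by a median of 1.7 kcal/mol, the gap of a pair by a median of 0.1 kcal/mol, signs left aside; eight of ten gaps stay within 0.3 kcal/mol; of the 71 pairs whose gap is called in the gas phase, the order in the conductor-like model of acetonitrile is the same in 44, the reverse in none and too close to call in 27; this pair is one of those counted. With a further pair of the class in view, the gap in the gas phase carries over to the conductor-like model of acetonitrile as it is, within 0.3 kcal/mol in eight cases of ten; the barriers themselves move at least twice as far: 1.7 kcal/mol in the median against 0.1 kcal/mol; what is counted is what the change of medium does to a pair's gap, not the error of the continuum model. This pair's gap moves by 0.1 kcal/mol, within the allowance of 0.3 kcal/mol; in the gas phase the two are too close to call; in the conductor-like model of acetonitrile the methylthio member has the lower barrier.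

How often such an estimate holds was counted on some computed cases of the class; for further cases it may hold less often.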